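Bonds to make and break, by label, in `CCC/[C:9](C)=[S+:2]/[O-:4].COC(=O)[CH:8]=[CH2:7]>>CCC[C@@:9]1(C)[S:2][O:4][CH2:7][C@H:8]1C(=O)OC`: C9-C8 and O4-C7 form, no bond breaks, C9-S2 drops to a single bond, and C8-C7 drops to a single bond. The step drawn here, read from left to right, is a 1,3-dipolar cycloaddition of a sulfine (a thiocarbonyl oxide) to an alkene. This sulfine has two forms, and this step starts from the one with the larger group on carbon across from the oxygen; its barrier and reaction energy count from that form alone. Note to self, the partners as drawn. In the sulfine, C9 carries a propyl chain and a methyl group and is double-bonded to S2; S2 has a formal plus charge and is bonded to O4, which has a formal minus charge. The alkene is methyl acrylate: C8 carries one hydrogen and the methoxycarbonyl group, and C7 is the methylene end. The product has no formal charges and contains a five-membered ring, running C9, S2, O4, C7, C8 and back to C9. In that product, C9 is bonded to the propyl chain, the methyl group, S2 and C8, and both C9 and C8 are drawn as stereocentres. The transition state is endo, with the ester carbonyl group s-trans to the reacting C8-C7 double bond. One level serves throughout, B3LYP-D3(BJ)/def2-SVP, and the energies are electronic; no structure was relaxed in a solvent model: each such model acts on the gas-phase geometries as they are; every barrier is taken from the separated molecules. The barrier of this step is 7.0 kcal/mol in the gas phase, 8.5 kcal/mol in a conductor-like polarizable continuum model of toluene; the shift with the change of medium is +1.5 kcal/mol. Taking the 492 counted steps of the class together, a median shift of +1.3 kcal/mol is found, and a span of +0.7 kcal/mol to +1.9 kcal/mol for eight of ten; this step belongs to those counted and lies within that span. Turning to a further step of this class, its barrier in the gas phase plus 1.3 kcal/mol stands for the one in the conductor-like model of toluene, in most cases within 0.6 kcal/mol, the span's greatest distance from the median; the margin tells how well the one medium's barrier can stand in for the other's, nothing on the continuum model's accuracy. This step's barrier by the rule is 7.0 kcal/mol plus 1.3 kcal/mol, which is 8.3 kcal/mol; the calculation in the conductor-like model of toluene gives 8.5 kcal/mol; the two lie 0.2 kcal/mol apart, inside the margin; the barrier in the gas phase, left as it is, lies 1.5 kcal/mol from the value computed in the conductor-like model of toluene.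

How often such an estimate holds was counted on some computed cases of the class; for further cases it may hold less often.

Oxidised sulfur needs a larger basis than def2-SVP. With the geometries unchanged, a better level, ωB97M-V/def2-TZVP, gives this step a gas-phase barrier of 18.6 kcal/mol.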